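Which bonds change, and between which labelled atoms, in `CC[CH:5]=[C:6]=O.CC[CH:7]=[C:9]=O>>CC[C@H:5]1[C:6](=O)[C@H:7](CC)[C:9]1=O`? The step drawn here, read from left to right, is a [2+2] cycloaddition of two ketenes to a cyclobutane-1,3-dione.

Two bonds have to be made: C5-C9 forms and C6-C7 forms. C5-C6 drops to a single bond, and C7-C9 drops to a single bond. Each reactant is the same ketene, drawn twice under different labels. In one molecule, C5 carries one hydrogen and an ethyl group and is double-bonded to C6, and C6 is double-bonded to oxygen. In the other molecule, C7 carries one hydrogen and an ethyl group and is double-bonded to C9, and C9 is double-bonded to oxygen. Each new bond joins the ethyl-bearing carbon of one ketene to the oxygen-bearing carbon of the other. The product has a four-membered ring of carbon atoms in the order C5, C6, C7, C9. C6 and C9 are its carbonyl carbons, across the ring from each other. C5 and C7 are its stereocentres, each with one hydrogen and one ethyl group, in the configurations drawn.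

The level is B3LYP-D3(BJ)/def2-SVP throughout, and the kind of energy is electronic; a barrier is counted from the separated molecules; the geometries are those optimised in the gas phase, and a solvent model enters by single-point energies on them. For this step a barrier of 13.9 kcal/mol in the gas phase stands beside one of 7.9 kcal/mol in a conductor-like polarizable continuum model of acetonitrile, and the shift is -6.0 kcal/mol. Across the 45 steps counted in this class, a median shift of -4.7 kcal/mol is found, and a span of -6.5 kcal/mol to -3.3 kcal/mol for eight of ten; this step belongs to those counted and lies within that span. If a further step of this class is in question, its barrier in the gas phase less 4.7 kcal/mol stands for the one in the conductor-like model of acetonitrile, the margin being 1.8 kcal/mol, the farthest that the span runs from its median; no error of a continuum model is in that margin, only the spread of the shift. With this step's own numbers the rule reads 13.9 kcal/mol less 4.7 kcal/mol, or 9.2 kcal/mol; computed in the conductor-like model of acetonitrile, the barrier is 7.9 kcal/mol; the two lie 1.3 kcal/mol apart, inside the margin; the barrier in the gas phase, left as it is, lies 6.0 kcal/mol from the value computed in the conductor-like model of acetonitrile.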